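Bonds to make and break, by label, from `COC/[N:7]=[CH:2]/[CH:1]=[N+:9]=[N-:4]>>COC[n:7]1[cH:2][cH:1][n:9][n:4]1`.

As drawn, from left to right, this step is a ring closure of an alpha-diazoimine to a 1,2,3-triazole.

N7-N4 is the one new bond on the product side, and no bond is drawn as breaking. On the left sits an open chain: N7 carries a methoxymethyl group and is double-bonded to C2, C2 is single-bonded to C1, C1 is double-bonded to N9, and N9 is double-bonded to the terminal N4. N9 has a formal plus charge and N4 a formal minus charge. C2 and C1 each carry one hydrogen, and N4 carries no substituent. On the right stands a neutral five-membered ring of N7, C2, C1, N9 and N4. N7 has three neighbours there: C2, N4 and the methylene carbon of the methoxymethyl group. N9 and N4 each have two ring neighbours and no hydrogen.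

By reaction energy is meant the difference between the reactant and the product, each at its lowest located minimum; the geometries come from B3LYP-D3(BJ)/def2-SVP and stay the same at both levels; all energies are electronic energies in the gas phase.

The reaction energy of this step is -24.3 kcal/mol at M06-2X/def2-TZVP, -26.5 kcal/mol at ωB97M-V/def2-TZVP; the shift is -2.2 kcal/mol.

Among the 92 steps counted for this class, the shift has a median of -2.4 kcal/mol, eight of ten from -2.9 kcal/mol to -1.8 kcal/mol; this step, one of those counted, lies inside that span.

Given a further step of the class, the estimate of the reaction energy at ωB97M-V/def2-TZVP is the value at M06-2X/def2-TZVP less 2.4 kcal/mol, give or take 0.6 kcal/mol, that span's farthest reach from its median; it is the shift's spread that the margin measures: how near either level comes to the true value is another matter.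

On this step: -24.3 kcal/mol less 2.4 kcal/mol gives -26.7 kcal/mol; the calculation at ωB97M-V/def2-TZVP has -26.5 kcal/mol; the difference, 0.2 kcal/mol, is inside the margin.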